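As drawn, the methoxy member is `C[Si](C)(C)[C:3]#[N+:7][O-:6].CO[C:1]#[CH:9]>>CO[c:1]1[o:6][n:7][c:3]([Si](C)(C)C)[cH:9]1` and the trifluoromethyl member is `C[Si](C)(C)[C:3]#[N+:7][O-:6].FC(F)(F)[C:1]#[CH:9]>>C[Si](C)(C)[c:3]1[n:7][o:6][c:1](C(F)(F)F)[cH:9]1`. Both start from the same dipole, `C[Si](C)(C)[C:3]#[N+:7][O-:6]`, whose carbon C3 bears a trimethylsilyl group and is joined to N7, which in turn is joined to O6. Both alkynes are terminal: C9 bears a hydrogen, and C1 bears the group that varies. That group is a methoxy group in one member and a trifluoromethyl group in the other, and it sits directly on an atom that gains a bond. Two bonds form, C3-C9 and O6-C1, and they close a ring of five atoms, so the varied group ends up on the ring carbon next to O6.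

The forecaster reasoned that a trifluoromethyl group would withdraw electrons through its bonds and would make the triple bond more electrophilic. It expected the filled orbital of the dipole to engage such an alkyne closely. It reasoned that a methoxy group would donate into the triple bond and would push the pairing toward the empty orbital of the dipole. It thought that channel would be the less efficient one for a nitrile oxide. The forecaster expected the trifluoromethyl member to have the lower barrier, and it guessed how wide the separation would be.

The setting, unless another is named: electronic energy, ωB97M-V/def2-TZVP//B3LYP-D3(BJ)/def2-SVP, the gas phase, with a barrier measured from the complex of the two partners. The blind forecast that the trifluoromethyl member would have the lower barrier holds: the barrier in electronic energy above the complex of the two partners at ωB97M-V/def2-TZVP//B3LYP-D3(BJ)/def2-SVP in the gas phase for the trifluoromethyl member, 18.9 kcal/mol, is lower than that for the methoxy member, 24.3 kcal/mol. Concerning the size of the separation, the blind forecast of 2.0 kcal/mol for the gap by which the trifluoromethyl member would lie below the other, both barriers taken in electronic energy above the complex of the two partners at ωB97M-V/def2-TZVP//B3LYP-D3(BJ)/def2-SVP in the gas phase, came out 3.4 kcal/mol too small. With the group on C1 as the one change in the drawing, the barrier in electronic energy above the complex of the two partners at ωB97M-V/def2-TZVP//B3LYP-D3(BJ)/def2-SVP in the gas phase of the methoxy member lies 5.4 kcal/mol above that of the trifluoromethyl member.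

The geometry optimisation itself supplies a second pair of barriers. The methoxy member has a barrier of 20.9 kcal/mol in electronic energy above the complex of the two partners at B3LYP-D3(BJ)/def2-SVP in the gas phase for the methoxy member. The trifluoromethyl member has a barrier of 16.6 kcal/mol in electronic energy above the complex of the two partners at B3LYP-D3(BJ)/def2-SVP in the gas phase for the trifluoromethyl member.

At the saddle points, the bond to inspect is O6-C1, which ends on the carbon bearing the varied group. In the optimised structures, O6-C1 at the transition state of the methoxy member, 2.49 Å, is longer than that bond at the transition state of the trifluoromethyl member, 2.24 Å. The other new bond is C3-C9, and the two structures give its distance beside that of O6-C1: the methoxy member shows 2.15 Å for C3-C9 and 2.49 Å for O6-C1 at the transition state of the methoxy member, and the trifluoromethyl member shows 2.18 Å for C3-C9 and 2.24 Å for O6-C1 at the transition state of the trifluoromethyl member. The bond orders are of Wiberg's kind, in the IAO basis, at B3LYP-D3(BJ)/def2-SVP. Read on that scale, the two members are about the same in the C3-C9 distance, the share of its change in bond order that C3-C9 has made and the share of its change in bond order that O6-C1 has made, all at the transition state. As for the position along the path, the transition state is early in both members. At the end of the path, the reaction energy in electronic energy between the minima at the two ends of the path at ωB97M-V/def2-TZVP//B3LYP-D3(BJ)/def2-SVP in the gas phase for the trifluoromethyl member, -70.1 kcal/mol, is higher than that for the methoxy member, -73.5 kcal/mol.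

Does the O6-C1 distance at the transition state go along with the barrier here?

In this pair the lower barrier in electronic energy above the complex of the two partners at ωB97M-V/def2-TZVP//B3LYP-D3(BJ)/def2-SVP in the gas phase goes with the shorter O6-C1 distance at the transition state.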